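On seeing `N[CH:3](O)[C:2](O)(C[CH:7]=[O:8])[OH:6]` beside `N[CH:3](O)[CH:7](C[C:2](O)=[O:6])[OH:8]`, the forecaster thought of a carbon shift coupled to a proton relay. The forecaster pictured the six reacting atoms closing a ring, and it reasoned that the step would look like a fragmentation merged with an addition. The migrating unit is a carbon, and the forecaster reasoned that the partial bonds to it should be stretched and poorly overlapping, which should make the barrier high. The forecaster argued that negative charge would build up on the migrating carbon, and it thought that the neighbouring oxygen and nitrogen would do little to stabilise it. Against this the forecaster reasoned that protonation of the carbonyl oxygen would make the aldehyde carbon a good acceptor. The forecaster judged that the product side should be much the more stable one, and it thought that this would temper the barrier. For the geometry the forecaster expected the new carbon-carbon bond to be only partly made at the saddle point. The forecaster pictured the proton as roughly between its two oxygens, so that the bond to the old oxygen would be visibly stretched. Weighing bond formation and proton motion, the forecaster concluded that the transition state would be central.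

The drawn structures fix the bookkeeping. In the reactant C3, which bears the amino group and a hydroxyl group, is bonded to C2, and C2 carries two hydroxyl groups, one of them O6 with H6. A methylene group separates C2 from the aldehyde carbon C7 with its oxygen O8. Between reactant and product C3-C7 forms, O8-H6 forms, C3-C2 breaks and O6-H6 breaks. C2-O6 rises to a double bond, and C7-O8 drops to a single bond. The product is a single molecule, a carboxylic acid with a secondary alcohol at C7. The reacting atoms C3, C2, O6, H6, O8 and C7 form a ring of six atoms at the transition state.

The geometry of that ring comes next. The calculation gives 2.28 Å for C3-C7 and 1.64 Å for O8-H6 and 2.33 Å for C3-C2 and 1.02 Å for O6-H6 at the transition state. A word on definitions: charges are IAO charges and bond orders are Wiberg bond orders in the IAO basis, at B3LYP-D3(BJ)/def2-SVP on the data set's geometries. For the two carbon-carbon bonds the calculation gives a bond order of 0.31 for C3-C7 at the transition state and a bond order of 0.27 for C3-C2. For the two bonds to the proton it gives a bond order of 0.68 for O6-H6 and a bond order of 0.17 for O8-H6. The proton thus sits closer to O6 than in the forecaster's picture, which put it roughly between its two oxygens. The two carbon-oxygen bonds of the ring show a bond order of 1.26 for C2-O6 and a bond order of 1.59 for C7-O8. On how far each carbon-carbon bond has changed: C3-C2 has made 71% of its change in bond order, and C3-C7 has made 33% of its change in bond order. On the proton: O6-H6 has made 17% of its change in bond order, and O8-H6 has made 16% of its change in bond order. For the set of four, on average the four forming and breaking bonds stand at 34% of their change in bond order, and the calculation gives a synchronicity of 0.64 at the transition state. The question of charge on the migrating carbon is answered by a charge of -0.03 e on C3 at the transition state, beside a charge of 0.52 e on C2 and a charge of 0.22 e on C7.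

The energies need a convention: barriers are counted from the reactant as the data set optimised it on its own; unless something else is named they are given in electronic energy, in the gas phase, at B3LYP-D3/TZVP. Bond orders and charges are ours, at B3LYP-D3(BJ)/def2-SVP on the geometries of the RGD1 data set; the energies are that set's own, at B3LYP-D3/TZVP; the set assigned the saddle point to this reaction with a trained classifier, and it reports no path followed from it at a DFT level. The calculation gives a 63.4 kcal/mol barrier in electronic energy at B3LYP-D3/TZVP in the gas phase (above the reactant as the data set optimised it on its own). Between the two sides it gives a reaction energy of -18.8 kcal/mol in electronic energy at B3LYP-D3/TZVP in the gas phase (between the molecules of the two sides, each as the data set optimised it on its own). For the back reaction the calculation gives a reverse barrier in electronic energy at B3LYP-D3/TZVP in the gas phase (above the product as the data set optimised it on its own) that comes to 82.2 kcal/mol.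

The verdicts can now be taken item by item. On the height: the blind forecast of 48.0 kcal/mol for the barrier in electronic energy at B3LYP-D3/TZVP in the gas phase (above the reactant as the data set optimised it on its own) was 15.4 kcal/mol too low. On the new carbon-carbon bond: the blind forecast of 2.20 Å for C3-C7 at the transition state was 0.08 Å too short, which counts as a hit. On the breaking bond to the proton: the forecast of 1.15 Å for O6-H6 was 0.13 Å too long, which counts as a hit. On the position of the saddle point: the blind forecast that the transition state would be central does not hold: the saddle point is early.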